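What has to change to get from the left side to the right side of `C[B:2](C)[CH2:6][C:9](c1cccc(Cl)c1)=[O:5]>>C[B:2](C)[O:5][C:9](c1cccc(Cl)c1)=[CH2:6]`, and how far does the barrier of this step depend on the kind of calculation behind it?

B2-O5 has to form and B2-C6 has to break. As drawn, from left to right, this step is a 1,3-shift of boron from carbon to oxygen in an alpha-boryl ketone. Start with the reactant, `C[B:2](C)[CH2:6][C:9](=[O:5])c1cccc(Cl)c1`, and take its reacting atoms in turn. B2 is a neutral three-coordinate boron: it carries two methyl groups, and its third bond goes to C6. C6 is a methylene carbon with two hydrogens, and it stands between B2 and the carbonyl carbon C9. C9 has a double bond to O5 and a single bond to a benzene ring, and that ring bears a chlorine atom meta to the position joined to C9. O5 is bonded to C9 alone and carries no group of its own. The four atoms B2, C6, C9 and O5 make up an open chain in the reactant, with boron at one end and oxygen at the other, and the step joins these two ends as boron passes from C6 to O5. The bonds to the two methyl groups and to the ring are the same on both sides of the arrow. In the product, `[CH2:6]=[C:9]([O:5][B:2](C)C)c1cccc(Cl)c1`, O5 is the new third partner of B2 and bridges B2 and C9. C6-C9 rises to a double bond, C9-O5 drops to a single bond, and C6 is a methylene end.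

On geometries from B3LYP-D3(BJ)/def2-SVP throughout: electronic energies in the gas phase, with barriers from the reactant at its lowest located minimum. 9.7 kcal/mol at B3LYP-D3(BJ)/def2-SVP, 8.9 kcal/mol at ωB97M-V/def2-TZVP: this step's barrier moves by -0.8 kcal/mol between the two. In its class, 64 steps computed alike, the same change comes to -1.8 kcal/mol in the median and to between -2.7 kcal/mol and -0.8 kcal/mol in eight of ten: this step lies at the upper edge of that span. For a next step of this class computed alike: add the class's median to the barrier at B3LYP-D3(BJ)/def2-SVP and allow for 1.0 kcal/mol: in eight of ten or more of these steps the sum lay that near the barrier at ωB97M-V/def2-TZVP. For this step too the sum came within the allowance: 7.9 kcal/mol, 1.0 kcal/mol from its barrier at ωB97M-V/def2-TZVP; with nothing added the two barriers lie 0.8 kcal/mol apart; this step is itself among the 64 steps counted.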